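A: Start from the reactant as drawn, `C[O:7][CH:4](C)/[CH:9]=[C:6](\C)N`. C4 carries a methyl group, a hydrogen and the methoxy oxygen O7. C9 is the middle carbon, doubly bonded to C6. C6 carries a methyl group and the amino group.

B: And the product?

A: `C[O:7][C:6](C)(N)/[CH:9]=[CH:4]/C`. The methoxy group has moved to the carbon that bears the nitrogen. C4-O7 breaks and C6-O7 forms. C6-C9 drops to a single bond, and C4-C9 rises to a double bond.

B: So O7, C4, C9 and C6 are the reacting atoms, and at the transition state they form a ring of four atoms. What would one expect from that alone?

A: The forecaster reasoned that a synchronous four-centre migration should be disfavoured by its orbitals. It reasoned that the oxygen would pull away from C4 with negative charge, while the three carbons would become an allyl cation.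

B: Did the amino group enter the argument?

A: Yes. The forecaster argued that the nitrogen lone pair would stabilise that cation, so that positive charge should gather at C6. From there it expected the old carbon-oxygen bond to go before the new one is made. It expected two stages, with the transition state at the end of the bond breaking and the bond making after it.

B: And where on the path should the top lie?

A: The forecaster judged that the reaction should be close to thermoneutral, so the transition state was expected in the middle. For the height, the forecaster thought that the amino group would help, but that charge separation without a medium would stay costly.

B: Then let us walk the path. Two conventions are needed.

A: On energies, unless something else is named, an energy here is an electronic energy at B3LYP-D3(BJ)/def2-SVP in the gas phase, and a barrier is counted from the minimum at the reactant end of the path. On bonding, by bond order is meant the Wiberg bond order in the IAO basis.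

B: Where does O7 stand at the reactant end of the stretch?

A: The oxygen is still on C4 there: at 2% of the stretch of the path in which the bonds change the electronic energy at B3LYP-D3(BJ)/def2-SVP in the gas phase is 25.4 kcal/mol above the minimum at the reactant end of the path, with C6-O7 at 2.56 Å (bond order 0.03), C4-O7 at 1.59 Å (0.82).

B: Now look at the other end, and ask where the oxygen has settled.

A: In the calculation, at 100% of that stretch the energy is 19.8 kcal/mol, with C6-O7 at 1.53 Å (bond order 0.82), C4-O7 at 2.56 Å (0.02).

B: Which of the two bonds to oxygen moves when?

A: As to the sequence, the blind forecast that C4-O7 would change before C6-O7 along the path holds: along the path C6-O7 lags behind C4-O7.

B: Does that split the path?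

A: The forecast that the path would run in two stages does not hold: the path runs in one stage.

B: And the place of the top?

A: On the position of the saddle point, the forecast that the transition state would be central holds: judged by how far the bond changes have come, the transition state is central.

B: How high is it?

A: The path's own summit amounts to a barrier of 48.0 kcal/mol in electronic energy above the minimum at the reactant end of the path at B3LYP-D3(BJ)/def2-SVP in the gas phase. A single-point energy on the same geometries yields a barrier of 53.0 kcal/mol in electronic energy above the minimum at the reactant end of the path at ωB97M-V/def2-TZVP//B3LYP-D3(BJ)/def2-SVP in the gas phase.

B: That leaves the height to be judged.

A: For the barrier, the blind forecast of 32.0 kcal/mol for the barrier in electronic energy above the minimum at the reactant end of the path at B3LYP-D3(BJ)/def2-SVP in the gas phase was 16.0 kcal/mol too low.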